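`CC(=O)O/[CH:6]=[CH:3]/[CH:2]=[CH2:7].C[C:4]#[C:5]C#N>>CC(=O)O[C@@H:6]1[CH:3]=[CH:2][CH2:7][C:5](C#N)=[C:4]1C`

`C/[CH:6]=[CH:3]/[CH:2]=[CH2:7].C[C:4]#[C:5]C#N>>C[C@@H:6]1[CH:3]=[CH:2][CH2:7][C:5](C#N)=[C:4]1C`

Read from left to right, both reactions drawn here are of one class: each is a Diels-Alder reaction with an alkyne as the dienophile.

The one change between the two structures is the group on C6: the acetoxy member carries an acetoxy group there, joined through its oxygen, and the methyl member carries a methyl group. C6 is a reacting atom, and this group sits directly on it, on a carbon that takes a new bond. Each diene is an open chain of four carbons, C7, C2, C3 and C6, with double bonds at C7-C2 and C3-C6 and a methylene end at C7. The partner in both reactions is the same alkyne, a nitrile: C4 carries a methyl group, C5 carries a cyano group, and C5-C4 is the triple bond. Two bonds form, C7-C5 and C6-C4. Nothing breaks outright. C7-C2 and C3-C6 each drop to a single bond, C2-C3 rises to a double bond, and C5-C4 ends as a double bond. Each product is a cyclohexadiene, a six-membered ring running C6, C3, C2, C7, C5, C4. In that ring C7 is a methylene carbon, and C6 is a stereocentre holding one hydrogen and the varied group.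

For either member a barrier is the height above the separated molecules; gaps of 1.0 kcal/mol or less are left uncalled; the numbers compared are electronic energies at B3LYP-D3(BJ)/def2-SVP; the geometries come from the gas phase for both media.

The acetoxy member comes to a barrier of 15.9 kcal/mol in the gas phase, the methyl member to one of 18.7 kcal/mol: the acetoxy member has the lower barrier, by 2.8 kcal/mol.

In a conductor-like polarizable continuum model of toluene the calculation gives 16.2 kcal/mol for the acetoxy member and 18.6 kcal/mol for the methyl member, a gap of 2.4 kcal/mol with the acetoxy member as the lower.

Going from the gas phase to the conductor-like model of toluene, the barrier of the acetoxy member moves by +0.3 kcal/mol, that of the methyl member by -0.1 kcal/mol; the gap, the methyl member's barrier less the acetoxy member's, goes from +2.8 kcal/mol to +2.4 kcal/mol: a move of 0.4 kcal/mol.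

With 210 pairs of 233 reactions of this class counted, the same change of medium moves a barrier by 0.3 kcal/mol in the median and a pair's gap by 0.2 kcal/mol, sizes without sign; eight of ten gaps move by 0.5 kcal/mol or less; taken over the 135 pairs whose gap is called in the gas phase: the same order in the conductor-like model of toluene in 126, the other order in none, too close to call in 9; this pair is among those counted.

Should a further pair of this class come up, what the gap is in the gas phase serves as the estimate in the conductor-like model of toluene, and eight of ten stay within 0.5 kcal/mol of that; a single barrier moves further, though by less than twice as much: 0.3 kcal/mol in the median against 0.2 kcal/mol; none of these numbers says how accurate the continuum model is.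

Worked on this pair: a move of 0.4 kcal/mol, within the allowance of 0.5 kcal/mol; the pair's order holds: the acetoxy member has the lower barrier in the gas phase and in the conductor-like model of toluene.

How often such an estimate holds was counted on some computed cases of the class; for further cases it may hold less often.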